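Take a look at the first reaction as drawn, `C[Si](C)(C)C/C=[C:3]1\[CH2:9][C:6](=O)[O:1]1>>C[Si](C)(C)CC=[C:3]=[CH2:9].O=[C:6]=[O:1]`, and then at the second reactant, `O=[C:6]1[CH2:9]/[C:3](=C\OC(F)(F)F)[O:1]1`. Both reactants are four-membered lactones with a double bond leaving the ring. The ring holds O1, C3, C9 and C6, with the carbonyl at C6 and that double bond at C3. Where does the group you are comparing sit? On the far end of the double bond, the carbon next to C3. In one member that carbon bears a (trimethylsilyl)methyl group, in the other a trifluoromethoxy group, so the one change stands next to a reacting atom and on none of them. What has to happen? C9-C6 breaks and O1-C3 breaks, C9-C3 rises to a double bond, C6-O1 rises to a double bond, and out come carbon dioxide and an allene with C3 at its centre.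

What would you expect from the group, looking at the structures alone? The forecaster reasoned that C3 would take on partial positive character as the ring opens. Any group pushing electron density toward C3 should lower the barrier, and any group withdrawing it should raise the barrier. The forecaster thought the carbon-silicon bond would donate into the double bond and support that charge at C3. The forecaster judged that the fluorines would weaken the donation from the oxygen lone pair, so the trifluoromethoxy group should withdraw on balance. The forecaster expected the (trimethylsilyl)methyl member to have the lower barrier, and it guessed a size for the gap as well.

What follows is electronic energy at ωB97M-V/def2-TZVP on geometries from B3LYP-D3(BJ)/def2-SVP in the gas phase wherever nothing else is named, with each barrier counted from the reactant at its lowest located minimum. On the order of the two members, the blind forecast that the (trimethylsilyl)methyl member would have the lower barrier holds: the barrier in electronic energy above the reactant at its lowest located minimum at ωB97M-V/def2-TZVP//B3LYP-D3(BJ)/def2-SVP in the gas phase for the (trimethylsilyl)methyl member, 49.7 kcal/mol, is lower than that for the trifluoromethoxy member, 56.0 kcal/mol. As for the size of the gap, the blind forecast of 3.0 kcal/mol for the gap by which the (trimethylsilyl)methyl member would lie below the other, both barriers taken in electronic energy above the reactant at its lowest located minimum at ωB97M-V/def2-TZVP//B3LYP-D3(BJ)/def2-SVP in the gas phase, came out 3.3 kcal/mol too small.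

What does the swap of groups do, then, from one member to the other? The barrier in electronic energy above the reactant at its lowest located minimum at ωB97M-V/def2-TZVP//B3LYP-D3(BJ)/def2-SVP in the gas phase of the (trimethylsilyl)methyl member lies 6.3 kcal/mol below that of the trifluoromethoxy member. And with the method that built the geometries? The barrier in electronic energy above the reactant at its lowest located minimum at B3LYP-D3(BJ)/def2-SVP in the gas phase for the (trimethylsilyl)methyl member, 46.5 kcal/mol, is lower than that for the trifluoromethoxy member, 52.3 kcal/mol.

Now step into each transition state. Bond orders are Wiberg bond orders in the IAO basis, at B3LYP-D3(BJ)/def2-SVP. The changed group stands next to C3, and O1-C3 is the bond at C3 that breaks, so you ask about that one now. How far has it come? The share of its change in bond order that O1-C3 has made at the transition state of the trifluoromethoxy member, 75%, and that at the transition state of the (trimethylsilyl)methyl member, 79%, are about the same. In distance, O1-C3 at the transition state of the trifluoromethoxy member, 2.05 Å, is shorter than that bond at the transition state of the (trimethylsilyl)methyl member, 2.14 Å. Next take C9-C6, the other bond that breaks. What has it done? The share of its change in bond order that C9-C6 has made at the transition state of the (trimethylsilyl)methyl member, 42%, is smaller than that at the transition state of the trifluoromethoxy member, 51%. As a distance, C9-C6 at the transition state of the trifluoromethoxy member, 1.87 Å, is longer than that bond at the transition state of the (trimethylsilyl)methyl member, 1.80 Å.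

Now hold up each member by itself and set its two bonds side by side. At the transition state of the (trimethylsilyl)methyl member, C9-C6 is less advanced than O1-C3. In the other member, O1-C3 is further along than C9-C6 at the transition state of the trifluoromethoxy member. Where on the path do the two saddle points stand? The transition state is late in both members. And where does the step end, once carbon dioxide and the allene have parted? The reaction energy in electronic energy between the separate, relaxed molecules of the two sides at ωB97M-V/def2-TZVP//B3LYP-D3(BJ)/def2-SVP in the gas phase for the trifluoromethoxy member, 0.9 kcal/mol, and that for the (trimethylsilyl)methyl member, 1.7 kcal/mol, are about the same.

Does the barrier go along with the O1-C3 distance at the transition state? In this pair the lower barrier in electronic energy above the reactant at its lowest located minimum at ωB97M-V/def2-TZVP//B3LYP-D3(BJ)/def2-SVP in the gas phase goes with the longer O1-C3 distance at the transition state.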